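`FC(F)(F)c1cccc([N:6]=[N+:1]=[N-:8])c1.C[CH:4]=[CH2:2]`

Ring to keep in mind: five atoms, N6, N1 and N8 of the azide chain plus C4 and C2 of the alkene, close up in `FC(F)(F)c1cccc([N:6]=[N+:1]=[N-:8])c1.C[CH:4]=[CH2:2]>>C[C@H:4]1[N:6](c2cccc(C(F)(F)F)c2)[N:1]=[N:8][CH2:2]1`. Two bonds form, N6-C4 and N8-C2. As drawn, C4-C2 drops to a single bond, and N6-N1 drops to a single bond as well. C4 keeps its methyl group, and C2 is the methylene end.

What gets swapped is the group on N6: `[N-:8]=[N+:1]=[N:6]c1cccc(C(F)(F)F)c1` carries the 3-(trifluoromethyl)phenyl group, `[N-:8]=[N+:1]=[N:6]c1c(F)c(F)c(F)c(F)c1F` the pentafluorophenyl group, and the alkene `C=CC` is the same in both. The swap sits right on an atom that gains a bond. The 3-(trifluoromethyl)phenyl ring has one substituent, meta to the carbon on N6; the pentafluorophenyl ring has fluorine on all five remaining carbons.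

Open questions for me: what does the swap do to the barrier? What happens at the transition state? Where does the step end?

Barrier comes up now. What follows is electronic energy at ωB97M-V/def2-TZVP on geometries from B3LYP-D3(BJ)/def2-SVP in the gas phase, with each barrier counted from the separated molecules, wherever nothing else is named. Going across the pair, from the 3-(trifluoromethyl)phenyl member to the pentafluorophenyl member the barrier in electronic energy above the separated molecules at ωB97M-V/def2-TZVP//B3LYP-D3(BJ)/def2-SVP in the gas phase goes down by 2.0 kcal/mol, from 18.5 kcal/mol to 16.5 kcal/mol.

Now the saddle point of each member, bond by bond. N6 carries the group. The bond to ask about next is N6-C4, then N8-C2. The bond orders are of Wiberg's kind, in the IAO basis, at B3LYP-D3(BJ)/def2-SVP. How far has each new bond come in each member, and how evenly? The two members are about the same in the mean share of their change in bond order that the two forming bonds have made, the share of its change in bond order that N6-C4 has made, the share of its change in bond order that N8-C2 has made and the synchronicity, all at the transition state. As for the place of the saddle point along the path, the transition state is early in both members.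

Then the end of the step, the closed rings `C[C@@H]1CN=NN1c1cccc(C(F)(F)F)c1` and `C[C@H]1CN=NN1c1c(F)c(F)c(F)c(F)c1F`, with `C[C@H]1CN=NN1c1c(F)c(F)c(F)c(F)c1F` as the pentafluorophenyl one. Here the reaction energy in electronic energy between the separate, relaxed molecules of the two sides at ωB97M-V/def2-TZVP//B3LYP-D3(BJ)/def2-SVP in the gas phase for the 3-(trifluoromethyl)phenyl member, -32.0 kcal/mol, and that for the pentafluorophenyl member, -32.1 kcal/mol, are about the same.

Back to the two barriers, this time on the method that made the geometries: the barrier in electronic energy above the separated molecules at B3LYP-D3(BJ)/def2-SVP in the gas phase for the pentafluorophenyl member, 10.2 kcal/mol, is lower than that for the 3-(trifluoromethyl)phenyl member, 12.1 kcal/mol.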